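The bonds to make and break, as drawn in `COB(OC)[C@@H]1C[C@@H:5]2[CH:7]=[CH:8][C@H:3]1[N:6]=[N:2]2>>COB(OC)[C@@H]1C[CH:5]=[CH:7][CH:8]=[CH:3]1.[N:2]#[N:6]`: none to make, two to break, C5-N2 and N6-C3, and with those two gone the nitrogen atoms leave as dinitrogen, where N2-N6 rises to a triple bond. The starting molecule holds a six-membered ring of carbon atoms: C3, C8, C7, C5, a methylene carbon and a carbon that carries boron. C7 and C8 share a double bond. N2 and N6 share a double bond as well, and this two-nitrogen unit links C5 to C3, which gives each of those two carbons one nitrogen, one hydrogen and two ring carbons. The boron atom bears two methoxy groups and stands on the ring carbon next to C3. That carbon's other ring neighbour is the methylene carbon, which is joined to C5. C7 and C8 each bear one hydrogen. In the remaining ring, C5-C7 and C3-C8 rise to double bonds and C8-C7 drops to a single bond, which makes the product a ring diene whose ends, C5 and C3, each bear one hydrogen and no nitrogen.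

A card (the numbers of one class's reactions, counted together) of this reaction's class rests on 30 reactions that we have computed ourselves; each is, as drawn, a retro-Diels-Alder loss of dinitrogen from the bridged adduct of an azine and an alkene or allene; these reactions all start from the adduct of 3-methyl-1,2,4,5-tetrazine, pyridazine or a 1,2,4-triazine, and a monosubstituted alkene, an (E)-1,2-disubstituted alkene, a 1,1-disubstituted alkene or a cyclopropene; each holds 13 to 15 non-hydrogen atoms in all. Energies are electronic energies at ωB97M-V/def2-TZVP//B3LYP-D3(BJ)/def2-SVP in the gas phase; a barrier counts from the minimum at the reactant end of the path. Half of the card's barriers lie under 10.2 kcal/mol, half over it; the middle eight tenths reach from 9.3 kcal/mol to 12.6 kcal/mol. For a member left out, the estimate by the others' median lies 1.1 kcal/mol from its calculated barrier on the mean; it comes within two kcal/mol for 83% of the members. For this reaction the estimate, the median of the other members, is 10.2 kcal/mol. 10.3 kcal/mol is the barrier from this reaction's own calculation. This reaction's barrier falls inside the span of eight of ten of the card's barriers. The estimate missed by 0.1 kcal/mol, too low; that is smaller than the card's mean error of 1.1 kcal/mol. The card tells the two breaking bonds by their length: in each of its reactions the shorter one and the longer one; at the saddle point, the shorter breaking bond (C5-N2 here): between 1.77 Å and 1.81 Å in eight of ten of the card's reactions, 1.80 Å by the card's estimate, 1.81 Å in the calculation; the longer breaking bond (N6-C3 here): between 1.83 Å and 1.88 Å in eight of ten of the card's reactions, 1.84 Å by the card's estimate, 1.83 Å in the calculation.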